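A: Start with what sits on the reacting atoms in `F[B-:6](F)([CH2:1][CH:8]=[CH2:7])[N+:5](Cc1ccc(Cl)cc1)=[CH2:4]>>F[B:6](F)[N:5](Cc1ccc(Cl)cc1)[CH2:4][CH2:7][CH:8]=[CH2:1]`. Boron B6 bears two fluorines, the allyl chain through C1, and N5, and it carries the formal minus charge. N5 carries the formal plus charge, a benzyl group with a chlorine on its ring, and the methylene C4 by a double bond.

B: What does the step do as drawn?

A: As drawn, from left to right, this step is a transfer of the allyl group from boron to the imine carbon within the adduct of an allylborane with an imine, over a ring of six, giving an aminoborane.

B: Which bonds are involved?

A: C7-C4 forms and C1-B6 breaks. C8-C1 rises to a double bond. C7-C8 drops to a single bond, and N5-C4 drops to a single bond. In the product, B6 and N5 are drawn without formal charges.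

B: So C7, the far end of the allyl chain, has to reach C4 while C1 parts from boron. What shape does the ring of six take at the saddle point?

A: In the calculation, a chair.

B: How long are the two bonds there?

A: The optimised transition state has C7-C4 at 2.11 Å and C1-B6 at 1.79 Å at the transition state. For comparison, the path's ends have C1-B6 measuring 1.63 Å at the reactant end of the path and C7-C4 measuring 1.54 Å at the product end of the path.

B: And how far has each bond come?

A: By bond order is meant the Wiberg bond order in the IAO basis, by charge the IAO charge, at B3LYP-D3(BJ)/def2-SVP. On that measure, C7-C4 stands at 41% of its change in bond order at the transition state, and C1-B6 stands at 28% of its change in bond order. Overall, the saddle point is early, and the path runs in one stage.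

B: What about the bonds that only change order, around nitrogen and along the allyl chain?

A: Around nitrogen, the saddle point has a bond order of 1.42 for N5-C4 at the transition state and a bond order of 0.85 for B6-N5. Along the chain, it has a bond order of 1.29 for C8-C1 and a bond order of 1.48 for C7-C8.

B: Does the imine carbon change its charge on the way there?

A: The calculation has C4 with a charge of -0.05 e at the reactant end of the path and C4 with a charge of -0.09 e at the transition state.

B: Which motion carries the structure across the saddle point?

A: The structure has a single imaginary frequency of 338i cm-1. In that motion, C7-C4 makes up 80% of the stretching of the two forming and breaking bonds in the imaginary mode, and C1-B6 makes up 20% of the stretching of the two forming and breaking bonds in the imaginary mode.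

B: How high is the climb, and where does the step end?

A: Unless something else is named, an energy here is a free energy (harmonic, 1 atm) at PBE0-D3(BJ)/def2-TZVP on geometries from B3LYP-D3(BJ)/def2-SVP in the gas phase and a barrier is counted from the minimum at the reactant end of the path. The climb comes out as a barrier that comes to 6.6 kcal/mol above the minimum at the reactant end of the path, in free energy (harmonic, 1 atm) at PBE0-D3(BJ)/def2-TZVP//B3LYP-D3(BJ)/def2-SVP in the gas phase. The step ends with a reaction energy of -24.9 kcal/mol between the minima at the two ends of the path, in free energy (harmonic, 1 atm) at PBE0-D3(BJ)/def2-TZVP//B3LYP-D3(BJ)/def2-SVP in the gas phase.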